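The bonds to be made in `[CH:4]#[N+:8][CH2-:3].CC(C)[C:5]1=[CH:2]CCC1>>CC(C)[C@@:5]12CCC[C@@H:2]1[CH:4]=[N:8][CH2:3]2` are C4-C2 and C3-C5.

As drawn, from left to right, this step is a 1,3-dipolar cycloaddition of a nitrile ylide to an alkene.

The first molecule is a three-atom chain of C4, N8 and C3. C4 carries one hydrogen and a triple bond to N8, N8 bears the formal positive charge, and C3 is a methylene end with the formal negative charge. The second molecule is a five-membered carbocycle with one double bond, between C5 and C2. C5 carries the isopropyl group and C2 carries one hydrogen. The hydrogen-bearing end of the chain, C4, attaches to C2, and the methylene end, C3, attaches to C5. C2-C5 drops to a single bond, and no bond is drawn as broken outright. New in the product is a five-membered ring of C2, C4, N8, C3 and C5, fused to the carbocycle along C2-C5. N8 now bears no formal charge and has a double bond to C4. C5 is a quaternary carbon with the isopropyl group, and C2 and C5 are both drawn as stereocentres.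

B3LYP-D3(BJ)/def2-SVP, gas phase, for energies, geometries and harmonic frequencies alike; in this class two molecules meet at the saddle point, and both barriers count from the separated molecules. The zero-point energy is the vibrational energy left at absolute zero; the saddle point's share less the starting point's is added to the electronic barrier. For this step the calculation gives 8.0 kcal/mol in electronic energy and 9.4 kcal/mol with zero-point energy: its correction is +1.4 kcal/mol. Among 250 steps of this class the correction runs from +0.9 kcal/mol to +1.6 kcal/mol in four cases of five, with +1.2 kcal/mol as its median; the step told here lies inside that range. Once 1.2 kcal/mol was added, the electronic barrier came within the margin, 0.4 kcal/mol, of the barrier with zero-point energy in at least four of five counted steps; estimate a further step likewise. Here: 8.0 kcal/mol plus 1.2 kcal/mol makes 9.2 kcal/mol, against 9.4 kcal/mol computed: 0.2 kcal/mol apart, inside the margin.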